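Which groups sit on the reacting atoms of `Fc1c(F)c(F)c([C:1]#[N+:2][S-:8])c(F)c1F.CS[C:6]#[C:3]C>>CS[c:6]1[c:1](-c2c(F)c(F)c(F)c(F)c2F)[n:2][s:8][c:3]1C`? One reactant is a nitrile sulfide, a chain of three atoms: C1, N2 and S8. C1-N2 is drawn as a triple bond, with a formal plus charge on N2 and a formal minus charge on S8. C1 carries a six-membered carbon ring with five fluorine atoms on it. S8 stands at the open end of the chain and carries no group.

What stands opposite this chain? The other reactant is an alkyne, and its triple bond is C6-C3. C6 carries a methylthio group, attached through that group's sulfur atom. C3 carries a plain methyl group. The alkyne thus has two different ends, and each end has one substituent.

Which new bonds join the two molecules? The product, `CS[c:6]1[c:1](-c2c(F)c(F)c(F)c(F)c2F)[n:2][s:8][c:3]1C`, answers this from its connectivity. C1-C6 forms at one side and S8-C3 forms at the other, in the same step. The chain and the alkyne carbons then make up one five-membered ring, an isothiazole, which runs from C1 through N2, S8 and C3 to C6.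

Where does each group end up? The fluorinated ring stays on C1, beside N2. The methylthio group stays on C6, which is now bonded to C1. The methyl group stays on C3, which is now bonded to S8. The nitrogen and sulfur of the chain remain joined, and no atom leaves either reactant.

How high is the barrier to this ring closure?

Energies are electronic, at B3LYP-D3(BJ)/def2-SVP; the barrier is counted from the complex of the two partners; each number in a solvent rests on single points at the gas-phase geometries and is set against the gas phase; 0.5 kcal/mol or less counts as about the same. The calculation finds a barrier of 18.6 kcal/mol in the gas phase.

For acetonitrile, the conductor-like model raises the barrier by 0.1 kcal/mol; SMD raises it by 0.6 kcal/mol: the first counts as about the same as in the gas phase. For toluene, the conductor-like model leaves the barrier unchanged to the tenth of a kcal/mol; SMD raises it by 0.5 kcal/mol: both count as about the same as in the gas phase. Between the two solvents in the conductor-like model the barrier differs by 0.1 kcal/mol, which counts as about the same.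

What do the atoms at the reacting centre bear? The charges are IAO charges. The labelled atoms are C1, N2 and S8 of the three-atom chain and C6 and C3 of the alkyne as drawn; C1-C6 and S8-C3 are the new bonds at them, and C1-N2 and C6-C3 are the triple bonds that stand as ring bonds in the product. At the transition state the labelled atoms bear about as much charge, signs aside, as at the reactant end of the path. Of every 100 steps computed alike whose labelled atoms bear about as much charge, signs aside, at the transition state, acetonitrile in the conductor-like model lowers the barrier in 46, leaves it about the same in 36 and raises it in 18: this step is one of the 36 with about the same barrier; in SMD acetonitrile raises this step's barrier.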